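The bonds to account for in `c1(C)cc2CC[C@H](N3CCC(CC3)N(C(=O)N[C@H](c3c[c:4]c(OC[CH:9]=[CH2:2])c(c3Cl)Cl)C)C)c2cc1>>CN(C1CCN([C@H]2CCc3c2ccc(C)c3)CC1)C(N[C@@H](C)c1c(c(c2[c:4]([C@H:9]([CH2:2])CO2)c1)Cl)Cl)=O` are C9-C4, which forms, and C2-C9, which turns into a single bond. As drawn, C2 and C9 remain bonded in the product, and no bond is shown as broken outright. The change drawn is an attack of an aryl radical on an allyl group that closes a five-membered ring.

C4 is the ring carbon drawn with the unpaired electron. One of its neighbours bears a hydrogen, and the other carries the oxygen of the side chain. That oxygen is bonded to a methylene group, which in turn is bonded to C9, and C9 bears the double bond to C2. The two chlorine atoms stand on ring carbons that are not bonded to C4. In the product, the unpaired electron is drawn on C2, a methylene end attached to C9.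

How far apart are C9 and C4 in the transition structure, and how much has C2-C9 changed there? The computed structure shows C9-C4 measuring 2.33 Å at the transition state, beside C2-C9 at 1.34 Å at the saddle point. The reactant and product structures supply the comparison: C2-C9 at 1.32 Å at the reactant end of the path, C2-C9 at 1.48 Å at the product end of the path and C9-C4 at 1.52 Å in the path's last minimum.

How high is the climb to this structure, and where does the step finish? A neural network potential named OrbMol v2 gave the structures and energies. For the energies, barriers count from the minimum on the reactant side, as gas-phase electronic energy. The climb comes out as a barrier of 2.8 kcal/mol. The step finishes with a -34.4 kcal/mol reaction energy from the first minimum to the last. One starting conformer stands behind the barrier. The potential approximates ωB97M-V in def2-TZVPD.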